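`CC(=O)[N-:4]/[N+:8](C)=[N:2]/C.COC(=O)O[CH:5]=[CH2:9]`

The bonds at stake are N2-C5, N4-C9, N2-N8 and C5-C9, all between labelled atoms of `CC(=O)[N-:4]/[N+:8](C)=[N:2]/C.COC(=O)O[CH:5]=[CH2:9]>>COC(=O)O[C@@H:5]1[N:2](C)[N:8](C)[N:4](C(C)=O)[CH2:9]1`. The step drawn here, read from left to right, is a 1,3-dipolar cycloaddition of an azimine to an alkene.

The left side holds two molecules. The azimine `CC(=O)[N-:4]/[N+:8](C)=[N:2]/C` has an open chain of three nitrogen atoms, N4, N8 and N2. N4, at one end of the chain, carries the formal negative charge and an acetyl group. N8, the middle atom, carries the formal positive charge and a methyl group. N2, at the other end, carries a methyl group and is joined to N8 by a double bond. The alkene `COC(=O)O[CH:5]=[CH2:9]` is methyl vinyl carbonate, with its double bond between C5 and C9. C5 bears one hydrogen and the oxygen of the methoxycarbonyloxy group, and C9 is a methylene end with two hydrogens.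

The right side holds one molecule, `COC(=O)O[C@@H:5]1[N:2](C)[N:8](C)[N:4](C(C)=O)[CH2:9]1`, with a five-membered ring of three nitrogen atoms and two carbon atoms. Two bonds form: N2-C5 joins the methyl-bearing end of the nitrogen chain to the oxygen-bearing carbon, and N4-C9 joins the acetyl-bearing end to the methylene carbon. N2-N8 drops to a single bond, and C5-C9 drops to a single bond. No bond breaks in the drawing. The formal charges on N4 and N8 are gone from the product, which is drawn with none. C5 is now bonded to hydrogen, oxygen, N2 and C9, and it is drawn with one definite configuration.

The geometries come from B3LYP-D3(BJ)/def2-SVP and stay the same at both levels; all energies are electronic energies in the gas phase; by reaction energy is meant the difference between the separate, relaxed molecules of the two sides. The reaction energy of this step is -45.2 kcal/mol at B3LYP/def2-SVP, -54.1 kcal/mol at B3LYP-D3(BJ)/def2-SVP; the shift is -8.9 kcal/mol. Within the class, over 232 counted steps, the shift has its median at -9.4 kcal/mol; -10.9 kcal/mol to -7.8 kcal/mol holds eight of ten; among those counted, this step lies inside that span. For a further step of this class, take 9.4 kcal/mol off its reaction energy at B3LYP/def2-SVP to estimate the one at B3LYP-D3(BJ)/def2-SVP; 1.6 kcal/mol is the margin (how far that span reaches from its median); the margin tells how well the one level can stand in for the other in this class, not how accurate either is. This step by the rule: -45.2 kcal/mol less 9.4 kcal/mol comes to -54.6 kcal/mol, against -54.1 kcal/mol at B3LYP-D3(BJ)/def2-SVP; the difference, 0.5 kcal/mol, is inside the margin.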